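`Fc1ccc(/[CH:2]=[CH:4]/[CH2:6][O:5][C:9](C(F)(F)F)=[NH:8])cc1`

On the left of this reaction a para-fluorophenyl ring sits on C2 and a trifluoromethyl group sits on C9: `Fc1ccc(/[CH:2]=[CH:4]/[CH2:6][O:5][C:9](C(F)(F)F)=[NH:8])cc1>>Fc1ccc([C@@H:2]([NH:8][C:9](C(F)(F)F)=[O:5])[CH:4]=[CH2:6])cc1`. As drawn, from left to right, this step is a [3,3]-sigmatropic rearrangement of an allylic imidate to an amide (the Overman type).

What do you have in the reactant? C2 carries that ring and one hydrogen, and a double bond joins it to C4, which carries one hydrogen too. C6 is a methylene group, bound to C4 on one side and to O5 on the other. O5 links on to C9, and C9 holds the trifluoromethyl group and a double bond to N8. N8 carries a single hydrogen. Walk along the chain and you pass six atoms: N8, C9, O5, C6, C4, C2.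

Which bonds have to change? N8-C2 forms, joining the two terminal atoms of that chain. O5-C6 breaks. C9-O5 rises to a double bond, and N8-C9 drops to a single bond. C6-C4 rises to a double bond, and C4-C2 drops to a single bond.

What shape do these atoms take at the saddle point? The six reacting atoms form a ring of six atoms there, a chair.

And what does the product hold that the reactant lacks? You now have a secondary amide, with the trifluoromethyl group on its carbonyl carbon C9. C2 bears four different groups: the para-fluorophenyl ring, its hydrogen, the amide nitrogen N8 and a new vinyl group that ends in the methylene carbon C6.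

Geometries from B3LYP-D3(BJ)/def2-SVP; on them electronic energies in the gas phase, barriers from the reactant at its lowest located minimum. This step's barrier reads 35.1 kcal/mol at B3LYP/def2-SVP and 30.7 kcal/mol at B3LYP-D3(BJ)/def2-SVP, a move by -4.4 kcal/mol. Over 85 steps of the class, computed alike, that change has a median of -3.4 kcal/mol; its middle eight tenths run from -5.6 kcal/mol to -2.1 kcal/mol: this step lies inside that span. In eight of ten or more of these steps the class's median, added to the barrier at B3LYP/def2-SVP, gave the barrier at B3LYP-D3(BJ)/def2-SVP to within 2.2 kcal/mol: on a next step of the class computed alike allow for that much. For this step too the sum came within the allowance: 31.7 kcal/mol, 1.0 kcal/mol from its barrier at B3LYP-D3(BJ)/def2-SVP; taken as it is, the barrier at B3LYP/def2-SVP misses that at B3LYP-D3(BJ)/def2-SVP by 4.4 kcal/mol; this step is itself among the 85 steps counted.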